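What does the barrier of this methyl transfer come to in two kinds of calculation, and what do I allow for on a next step of its class?

Let us start from the drawing, `C[NH:7][O:4][CH3:5]>>C[NH+:7]([O-:4])[CH3:5]`, and from the groups on its reacting atoms. Sorted by what happens to the bonds, this step stands with steps that start from one molecule, from two public data sets, recomputed alike, in which likewise a carbon-nitrogen bond forms and a carbon-oxygen bond breaks. The sorting looks at the changing bonds and at which of them share an atom, at nothing beyond in the molecule; the members hold up to 10 non-hydrogen atoms.

The reactant is an open chain of four heavy atoms, two carbons, a nitrogen and an oxygen, and it carries no formal charge. N7 has three neighbours: one hydrogen, an unlabelled methyl group and O4. O4 is the link between N7 and C5 and bears no hydrogen. C5 is the carbon of a methyl group, so three of its four bonds go to hydrogen and the fourth is C5-O4. Two bonds change, and both are at C5: C5-O4 breaks, and C5-N7 forms. The product has the new C5-N7 bond: N7 now bears two methyl groups, one hydrogen and O4 and carries a formal positive charge, while O4, bonded to N7 alone, carries a formal negative charge.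

Counted from the minimum at the reactant end of the path: electronic energies, gas phase, geometries from B3LYP-D3(BJ)/def2-SVP throughout. The barrier of this step: 77.2 kcal/mol at B3LYP-D3(BJ)/def2-SVP; 75.4 kcal/mol at ωB97M-V/def2-TZVP; the move, -1.8 kcal/mol. Its class, 120 steps computed alike, has a median of -0.6 kcal/mol for that change, with eight of ten from -2.1 kcal/mol to +3.6 kcal/mol: this step lies inside that span. The class's median move, -0.6 kcal/mol, is smaller than the allowance, so it is the allowance that counts; what carries over to a next step computed alike is the barrier at B3LYP-D3(BJ)/def2-SVP plus the class's median, with an allowance of 4.2 kcal/mol, as an estimate of the barrier at ωB97M-V/def2-TZVP: in the class itself that held for eight of ten or more of the steps. For this step the sum of 77.2 kcal/mol and the median is 76.6 kcal/mol; the barrier at ωB97M-V/def2-TZVP is 75.4 kcal/mol, 1.2 kcal/mol away, within the allowance; without the median the distance is 1.8 kcal/mol. This step belongs to the 120 steps counted.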